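A: In `CC(C)(C)/[C:3](=[N:2]\C)[N:7]=[N+:1]=[N-:9]>>CC(C)(C)[c:3]1[n:2](C)[n:9][n:1][n:7]1`, N2-N9 forms and closes the ring. C3-N7 gains double-bond character, and N2-C3 and N1-N7 drop to single bonds. N1-N9 also changes its bond order. No bond breaks as drawn.

B: How do the two ends reach each other?

A: N7 is joined to C3 and C3 to N2, so N9, the end of the chain N7, N1, N9, closes onto N2. The reactant as drawn carries a positive formal charge on N1 and a negative one on N9; the product as drawn carries none.

B: And the ring in the product?

A: Five atoms: C3, N2, N9, N1 and N7. The methyl group stays on N2 and the tert-butyl group on C3.

B: Name the step.

A: As drawn, from left to right, this step is an azide-tetrazole ring closure.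

B: Then three things are open. How high is the saddle point above the reactant? What is the energy of the whole step? And how far do those numbers differ from one level to another?

A: The saddle point and the minima on both sides were optimised at B3LYP-D3(BJ)/def2-SVP, and every other level is a single point on those geometries. The level is B3LYP-D3(BJ)/def2-SVP in the gas phase and the energies are given in electronic energy, unless something else is named; a barrier is counted from the reactant at its lowest located minimum.

B: Start with the level of the optimisation. How high?

A: The calculation finds a barrier in electronic energy above the reactant at its lowest located minimum at B3LYP-D3(BJ)/def2-SVP in the gas phase that comes to 11.7 kcal/mol.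

B: And the whole step?

A: It comes out with a reaction energy of -20.2 kcal/mol in electronic energy between the separate, relaxed molecules of the two sides at B3LYP-D3(BJ)/def2-SVP in the gas phase.

B: What comes next?

A: On the same geometries, the next single points return a barrier in electronic energy above the reactant at its lowest located minimum at B3LYP/6-31G(d)//B3LYP-D3(BJ)/def2-SVP in the gas phase that comes to 10.7 kcal/mol.

B: And for the whole step?

A: Here the step has a reaction energy of -23.2 kcal/mol in electronic energy between the separate, relaxed molecules of the two sides at B3LYP/6-31G(d)//B3LYP-D3(BJ)/def2-SVP in the gas phase.

B: What is the shift in the barrier against the level of the optimisation?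

A: In electronic energy in the gas phase, the change from B3LYP-D3(BJ)/def2-SVP to B3LYP/6-31G(d)//B3LYP-D3(BJ)/def2-SVP moves the barrier, counted from the reactant at its lowest located minimum, by 1.0 kcal/mol, which counts as about the same.

B: And the remaining single points?

A: On those geometries, they yield a barrier in electronic energy above the reactant at its lowest located minimum at PBE0-D3(BJ)/def2-TZVP//B3LYP-D3(BJ)/def2-SVP in the gas phase that comes to 12.4 kcal/mol.

B: The whole step?

A: For that, the calculation has a reaction energy of -25.5 kcal/mol in electronic energy between the separate, relaxed molecules of the two sides at PBE0-D3(BJ)/def2-TZVP//B3LYP-D3(BJ)/def2-SVP in the gas phase.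

B: And the shift in the barrier?

A: In electronic energy in the gas phase, the change from B3LYP-D3(BJ)/def2-SVP to PBE0-D3(BJ)/def2-TZVP//B3LYP-D3(BJ)/def2-SVP moves the barrier, counted from the reactant at its lowest located minimum, by 0.7 kcal/mol, which counts as about the same.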